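Two bonds have to form in `CS(=O)(=O)[N:7]=[N+:8]=[N-:1].CC(=O)N[C:9](C)=[CH2:3]>>CC(=O)N[C@:9]1(C)[N:7](S(C)(=O)=O)[N:8]=[N:1][CH2:3]1`: N7-C9 and N1-C3. The step drawn here, read from left to right, is a 1,3-dipolar cycloaddition of an azide to an alkene. Partner A is `CS(=O)(=O)[N:7]=[N+:8]=[N-:1]`, which bears N1, N7 and N8, and partner B is `[CH2:3]=[C:9](C)NC(C)=O`, which bears C3 and C9.

In partner A, N7 carries the methylsulfonyl group and stands at one end of a chain of three nitrogens, with N8 in the middle and N1 at the other end. In partner B, C9 carries a methyl group and the nitrogen of the acetylamino group, whereas C3 is a methylene end. The drawn product joins N7 to the substituted carbon C9 and N1 to the methylene end C3. Its ring has five atoms, running C9, N7, N8, N1, C3. C9-C3 drops to a single bond, and so does N7-N8, while N8-N1 is drawn double on both sides.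

The drawing leaves several things open. Do the two new bonds form in one stage, or does an intermediate lie between the partners and the ring? Which new bond changes sooner, the one at the substituted carbon or the one at the methylene end? Which partner gives electrons to the other?

To follow the bonds along the path, by bond order is meant the Wiberg bond order in the IAO basis, by charge the IAO charge, at B3LYP-D3(BJ)/def2-SVP. Along the path the bonds change in one stage, and along the path N1-C3 changes before N7-C9. The optimised saddle point has N7-C9 at 2.35 Å and N1-C3 at 1.98 Å at the transition state. The ring, once closed, has N7-C9 at 1.51 Å at the product end of the path and N1-C3 at 1.47 Å.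

How far has each new bond come at the saddle point? The transition state carries an N7-C9 bond order of 0.21 at the transition state and an N1-C3 bond order of 0.47. N7-C9 has made 23% of its change in bond order, and N1-C3 has made 47% of its change in bond order. The remaining bonds among the reacting atoms carry an N7-N8 bond order of 1.35, a C9-C3 bond order of 1.40 and an N8-N1 bond order of 2.05. For the place of this structure on the path, the two forming bonds have made 35% of their change in bond order on average, and the transition state is early.

The electrons come next. The frontier orbitals offer two pairings, and the gap from the HOMO of partner B to the LUMO of partner A at B3LYP-D3(BJ)/def2-SVP, 4.0 eV, is smaller than the gap from the HOMO of partner A to the LUMO of partner B at B3LYP-D3(BJ)/def2-SVP, 8.1 eV. In the charges, partner B has given up 0.26 e of charge at the transition state, and partner A has taken up 0.26 e of charge at the transition state.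

How high is the climb to this saddle point, and where does the step end? Unless the sentence names something else, read every energy as electronic energy at ωB97X-D/def2-SVP on geometries from B3LYP-D3(BJ)/def2-SVP in the gas phase and every barrier as measured from the complex of the two partners. The calculation gives a barrier that comes to 23.3 kcal/mol in electronic energy above the complex of the two partners at ωB97X-D/def2-SVP//B3LYP-D3(BJ)/def2-SVP in the gas phase. The step ends with a -18.7 kcal/mol reaction energy in electronic energy between the minima at the two ends of the path at ωB97X-D/def2-SVP//B3LYP-D3(BJ)/def2-SVP in the gas phase.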